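Student: When these two molecules join into a ring, where along the way does the energy peak, and where do the two new bonds stand at that point?

Tutor: Let us start with what the drawings show. One partner is `C[CH:7]=[N+:4]=[N-:9]`. Its carbon C7 carries a methyl group and one hydrogen, and it is joined to the central nitrogen N4, which is drawn with a positive charge. N4 in turn is joined to the terminal nitrogen N9, which is drawn with a negative charge. The other partner is `CC[C:1](C)=[CH2:8]`. Its double bond runs between C1 and C8. C1 carries a methyl group and an ethyl group, while C8 is a plain methylene end with nothing but hydrogens on it.

Now look at the product, `CC[C@@:1]1(C)[N:9]=[N:4][C@H:7](C)[CH2:8]1`. It is a ring of five atoms: C1, N9, N4, C7 and C8. Reading the starting materials against it tells us which bonds have to change. C7-C8 forms, joining the methyl-bearing carbon to the methylene end. N9-C1 forms, joining the terminal nitrogen to the carbon that holds the methyl and ethyl groups. C8-C1 drops to a single bond, and C7-N4 drops to a single bond as well. The formal charges on the two nitrogens are gone in the product, and C1 and C7 have each become a stereocentre.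

The reacting atoms close a ring of five at the transition state, so all the changes happen within one loop of atoms. That leaves several things open. How many stages does the path have? Where on it does the transition state lie? How long are the two new bonds there, and how high is the barrier?

On the number of stages, the path has a single stage.

Before we walk along that path we need two conventions. Throughout what follows, energies are given in electronic energy at B3LYP-D3(BJ)/def2-SVP in the gas phase, unless something else is named, and a barrier is counted from the complex of the two partners. Also, by bond order is meant the Wiberg bond order in the IAO basis.

Begin near the reactant end and look at the two gaps that have to close, the one from C7 to the methylene carbon and the one from N9 to the substituted carbon. The calculation finds that at 4% of the stretch of the path in which the bonds change the electronic energy at B3LYP-D3(BJ)/def2-SVP in the gas phase is 8.6 kcal/mol above the complex of the two partners, with C7-C8 at 2.64 Å (bond order 0.06), N9-C1 at 2.62 Å (0.05).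

Next, move on to the top of the profile and look at the same two distances and their bond orders again. Where is that top? In the computed path, the transition state lies at 35% of the stretch of the path in which the bonds change. Taking stock there, at 35% of the stretch of the path in which the bonds change the electronic energy at B3LYP-D3(BJ)/def2-SVP in the gas phase is 16.3 kcal/mol above the complex of the two partners, with C7-C8 at 2.25 Å (bond order 0.34), N9-C1 at 2.32 Å (0.26). You can set these values beside those of the point near the reactant end yourself.

How does that place on the path rank? Here judged by how far the bond changes have come, the transition state is early.

You also asked about the two new bonds one by one. For the carbon-carbon bond, C7-C8 reaches half of its change at 45% of the stretch of the path in which the bonds change. For the nitrogen-carbon bond, N9-C1 reaches half of its change at 53% of that stretch.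

That leaves the height of the climb. The path itself yields a barrier in electronic energy above the complex of the two partners at B3LYP-D3(BJ)/def2-SVP in the gas phase that comes to 16.3 kcal/mol. A second energy evaluation on the same geometries arrives at a barrier in electronic energy above the complex of the two partners at ωB97M-V/def2-TZVP//B3LYP-D3(BJ)/def2-SVP in the gas phase that comes to 18.7 kcal/mol.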